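The forecaster had the two drawn structures, the list of bonds that change, and the method and medium to be used. It had no energy, no distance and no bond order from any calculation.

What do the structures say? The reactant `CC(C)[C:2]1(N)[O:3][O:6]1` is a ring of three atoms, C2, O3 and O6, and C2 also carries an amino group and an isopropyl group. In the product `CC(C)/[C:2](N)=[O+:3]\[O-:6]` the ring is open. C2-O6 breaks, while O3 and O6 stay joined. C2-O3 rises to a double bond as drawn, O3 takes a formal positive charge and O6 a formal negative one. The reacting atoms at the saddle point are the three ring atoms themselves.

How high should the barrier be? The forecaster reasoned that opening the small ring would pay back part of the cost of cutting a carbon-oxygen single bond. It thought that the nitrogen lone pair would feed electron density toward C2 as that carbon turned trigonal and partly cationic. The forecaster concluded that the open product would be well stabilised, so the climb should stay moderate.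

How long should the breaking bond be at the saddle point? The forecaster argued that C2 would have to flatten before the bond gave way, so the bond should be stretched there but still partly in place.

Where on the path should the saddle point sit? The forecaster assumed that the energies of the two ends would lie close to each other, and it reasoned that the transition state would then be central.

Now the geometry. The calculation gives C2-O6 at 1.41 Å at the reactant end of the path and, at the top of the path, C2-O6 at 2.08 Å at the transition state.

How much bonding is left there? A word on the quantities: the bond orders are of Wiberg's kind, in the IAO basis and the charges are IAO charges, at B3LYP-D3(BJ)/def2-SVP. The saddle point has C2-O6 with a bond order of 0.20 at the transition state and C2-O3 with a bond order of 1.26. By the calculation, C2-O6 has made 94% of its change in bond order, and along the path the bonds change in one stage.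

Where does the charge go? The calculation finds O6 with a charge of -0.27 e at the reactant end of the path and C2 with a charge of 0.50 e. At the top it finds O6 with a charge of -0.52 e at the transition state and C2 with a charge of 0.48 e.

What does the opening cost? On the convention: unless something else is named, an energy here is an electronic energy at M06-2X/def2-TZVP on geometries from B3LYP-D3(BJ)/def2-SVP in the gas phase, and a barrier is counted from the minimum at the reactant end of the path. The calculation gives a 30.2 kcal/mol barrier in electronic energy above the minimum at the reactant end of the path at M06-2X/def2-TZVP//B3LYP-D3(BJ)/def2-SVP in the gas phase. Between the ends it gives a reaction energy of 17.7 kcal/mol in electronic energy between the minima at the two ends of the path at M06-2X/def2-TZVP//B3LYP-D3(BJ)/def2-SVP in the gas phase. At this level the two ends lie further apart in energy than the forecaster assumed. With other methods, on this one geometry the barrier in electronic energy above the minimum at the reactant end of the path in the gas phase comes to 26.6 kcal/mol at B3LYP-D3(BJ)/def2-SVP, 27.9 kcal/mol at ωB97M-V/def2-TZVP and 30.2 kcal/mol at M06-2X/def2-TZVP.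

The guesses can now be taken one at a time. On the height: the blind forecast of 22.0 kcal/mol for the barrier in electronic energy above the minimum at the reactant end of the path at M06-2X/def2-TZVP//B3LYP-D3(BJ)/def2-SVP in the gas phase came out 8.2 kcal/mol too low.

On the breaking bond: the blind forecast of 1.90 Å for C2-O6 at the transition state came out 0.18 Å too short.

On the place of the saddle point along the path: the blind forecast that the transition state would be central does not hold: the saddle point is late.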